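How much energy does this one step cost? I write it down as drawn: `n1c(=S)[nH]c(-c2ccc(cc2)F)cc1-c1[c:1]([O:11][C:7](C)(C)[CH:3]=[CH2:6])[cH:4][cH:9][cH:8]c1>>[C:7](C)(C)=[CH:3][CH2:6][C@H:4]1[C:1](=[O:11])C(c2nc([nH]c(-c3ccc(cc3)F)c2)=S)=C[CH:8]=[CH:9]1`. The drawing shows the Claisen rearrangement of an allyl aryl ether.

I go through the bonds. C6-C4 forms. C7-O11 breaks. That is one bond made and one lost. Now the neighbours. C7 carries two methyl groups and the carbon C3. C4 is a ring carbon with a hydrogen, next to C1, which holds O11. The other ring carbon next to C1 carries a substituent. That substituent is a six-membered ring with two nitrogens, a carbon-sulfur double bond and a fluorophenyl group.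

I read the rest of the drawn product. O11-C1 becomes double. C3-C7 becomes a double bond. C6-C3 turns into a single bond. C1-C4 and C4-C9 drop to single bonds. C9-C8 becomes double. In the product, C4 holds its hydrogen and the new chain.

That leaves my questions. How long are the two bonds at the transition state? How far has each changed? How high does the barrier lie, and where does the step finish?

I take the lengths. In the reactant I have a C7-O11 separation of 1.46 Å at the reactant end. The transition state shows 2.20 Å for C6-C4 and 2.18 Å for C7-O11 in the transition state. In the product I have C6-C4 of length 1.57 Å at the product end of the path.

I need bond orders next. I use this measure: GFN2-xTB provided the bond orders, of Wiberg's kind. At the transition state I count a C6-C4 bond order of 0.32 at the saddle point and a C7-O11 bond order of 0.23. What about the bonds around them? The calculation assigns an O11-C1 bond order of 1.46. The chain carries a C3-C7 bond order of 1.41 and a C6-C3 bond order of 1.49. The ring holds a C1-C4 bond order of 1.18 and a C9-C8 bond order of 1.55.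

Now the energy, and one convention: the measure is gas-phase electronic energy, from the minimum on the reactant side, unless noted. A neural network potential named OrbMol v2 yielded both geometries and energies. The calculation gives the step a barrier of 31.8 kcal/mol. Where does the step finish? The product side comes out with a reaction energy of 7.8 kcal/mol from the first minimum to the last. The barrier comes from a single starting conformer. The potential mimics ωB97M-V with def2-TZVPD. The energy of the saddle point was lowered by three tenths of a kcal/mol, a correction fitted to DFT on steps of this kind.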